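`C[C:9](C)=[N:6][CH2:1][OH:8]`

The bond C9-O8 has to be made and the bond C1-O8 has to be broken in the step `C[C:9](C)=[N:6][CH2:1][OH:8]>>C[C:9](C)([N:6]=[CH2:1])[OH:8]`. What is called its class here: steps of two public data sets, computed anew, whose bonds form, break and change in order between the same elements and in the same pattern as this one's. The reactant is an open-chain imine of acetone: C9 carries two methyl groups and a double bond to N6, and N6 carries a single bond to C1. C1 is a carbon with two hydrogens, and its remaining partner is the hydroxyl oxygen O8. N6 bears no hydrogen, and its two bonds to heavy atoms go to C9 and C1. In the chain C9-N6-C1-O8 of the reactant, O8 is bonded to C1 and stands three bonds from C9, with N6 between the two carbons. The oxygen keeps its hydrogen on both sides of the equation, so the unit that changes partner is the whole hydroxyl group: it leaves C1 and attaches to C9. The two methyl groups stay on C9, the two hydrogens stay on C1, and no carbon-hydrogen bond is made or broken. C9-N6 drops to a single bond and C1-N6 rises to a double bond. At the saddle point the reacting atoms C9, N6, C1 and O8 form a ring of four atoms. In the product, C9 is a saturated carbon bearing the hydroxyl group, the two methyl groups and N6, and C1 is a methylene end double-bonded to N6. Reactant and product are isomers; both are neutral, with no formal charge on any atom, and neither drawn molecule contains a ring. Gas phase, electronic energies, barriers from the minimum at the reactant end of the path; the geometries come from B3LYP-D3(BJ)/def2-SVP. 69.3 kcal/mol at M06-2X/def2-TZVP, 64.6 kcal/mol at ωB97M-V/def2-TZVP: this step's barrier moves by -4.7 kcal/mol between the two. The class's own record, 72 steps computed alike: a median move of -3.7 kcal/mol, eight of ten from -4.5 kcal/mol to -2.5 kcal/mol: this step lies under the lower end of that span. A next step of this class computed alike: its barrier at M06-2X/def2-TZVP plus the class's median, give or take 1.2 kcal/mol, is what to expect at ωB97M-V/def2-TZVP: it held in eight of ten or more of these steps. For this step too the sum came within the allowance: 65.6 kcal/mol, 1.0 kcal/mol from its barrier at ωB97M-V/def2-TZVP; that allowance is the span's longer side: a step can lie beyond the nearer end of the span and within the allowance; without the median added the miss is 4.7 kcal/mol; this step is one of the 72 steps counted.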